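`C[B:1](C)[C@H:7]1[CH:4]=[CH:3][CH:5]=[C:2]1C1CC1>>C[B:1](C)[C@@H:4]1[CH:7]=[C:2](C2CC2)[CH:5]=[CH:3]1`

`C[B:1](C)[C@@H:7]1[CH:4]=[CH:3][CH:5]=[C:2]1C(F)F>>C[B:1](C)[C@H:4]1[CH:7]=[C:2](C(F)F)[CH:5]=[CH:3]1`

The two reactions shown share their class: either one, taken from left to right as drawn, is a [1,5]-sigmatropic shift of a boryl group around a cyclopentadiene ring.

One group separates the two reactions: the cyclopropyl member has a cyclopropyl group on C2, and the difluoromethyl member has a difluoromethyl group there. The left-hand side of each reaction is a cyclopentadiene ring, running C7, C4, C3, C5, C2 and closing back to C7, with a dimethylboryl group on C7. The right-hand side is an isomer with the dimethylboryl group on C4. In both members, the right-hand side has a new B1-C4 bond, and B1-C7 is lost. Within the ring, C4-C3 drops to a single bond and C5-C2 drops to a single bond, while C7-C2 rises to a double bond and C3-C5 rises to a double bond. The changed group stands on C2 on both sides, so it sits on an atom whose bonds change. On the left-hand side, C2 is next to C7, the carbon that carries boron. On the right-hand side, C2 is one carbon removed from C4, the carbon that carries boron, with C7 between them.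

A difference of 1.0 kcal/mol or less is too close to call; above that, the lower reaction energy is the more negative or less positive one; the same structures, those optimised in the gas phase, are used in both media; for both members the reaction energy is taken between the reactant and the product, each at its lowest located minimum, right-hand side less left-hand side; neither the kind of energy nor the level changes: each number is an electronic reaction energy at B3LYP-D3(BJ)/def2-SVP.

Taken in the gas phase, the reaction energy is 1.1 kcal/mol in the cyclopropyl member's case and 3.0 kcal/mol in the difluoromethyl member's; the two differ by 1.9 kcal/mol, with the cyclopropyl member the lower.

For the reaction energy in a conductor-like polarizable continuum model of acetonitrile the calculation returns 1.3 kcal/mol for the cyclopropyl member and 2.8 kcal/mol for the difluoromethyl member; the two differ by 1.5 kcal/mol, with the cyclopropyl member the lower.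

The difference, the difluoromethyl member's reaction energy less the cyclopropyl member's, is what a formal exchange would cost or give: the difluoromethyl member's reaction forwards together with the cyclopropyl member's backwards.

Between the gas phase and the conductor-like model of acetonitrile the shifts in reaction energy are +0.2 kcal/mol for the cyclopropyl member, -0.2 kcal/mol for the difluoromethyl member; the difference between the two changes by 0.4 kcal/mol, from +1.9 kcal/mol to +1.5 kcal/mol.

For this class the count runs over 65 pairs, which draw on 50 reactions: the median shift of a reaction energy is 0.2 kcal/mol in size, the median change of a difference 0.3 kcal/mol; eight in ten differences change by 0.9 kcal/mol or less; 47 pairs can be ranked in the gas phase, and in the conductor-like model of acetonitrile the ranking is unchanged in 46, reversed in none and lost, as too close, in 1; that count includes this pair.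

On a further pair from this class, the difference in the gas phase is kept as the estimate in the conductor-like model of acetonitrile, with 0.9 kcal/mol either way covering eight cases out of ten; of the 47 ranked pairs the ranking survives in 46; for a single reaction energy the median shift, 0.2 kcal/mol, is not above the 0.3 kcal/mol by which a difference changes; the accuracy of the continuum model is not what these counts test.

For this pair the rule is off by 0.4 kcal/mol, a miss within the 0.9 kcal/mol that covers eight pairs in ten; the ranking is the same both times: the cyclopropyl member lies lower in the gas phase and in the conductor-like model of acetonitrile.

How often such an estimate holds was counted on some computed cases of the class; for further cases it may hold less often.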